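Which bonds change when this ring gives up sulfur dioxide?

Read the groups off the drawing, `O=[S@:8]1[CH2:6][CH:5]=[CH:9][C@@H:7](c2ccc(Cl)cc2)[O:4]1>>O=[S:8]=[O:4].Clc1ccc(/[CH:7]=[CH:9]/[CH:5]=[CH2:6])cc1`: C7 carries a para-chlorophenyl group and one hydrogen, C6 is a methylene group, and S8 bears a doubly bonded oxygen besides O4. The step drawn here, read from left to right, is a retro-hetero-Diels-Alder loss of sulfur dioxide from a sultine to a diene.

On the left stands one molecule, a six-membered ring of S8, C6, C5, C9, C7 and O4, with its double bond between C5 and C9. Both S8 and C7 are drawn as stereocentres. On the right stand two molecules. One is sulfur dioxide, with S8 as its sulfur and O4 as one of its two oxygens. The other is a chain of four carbons in the order C6, C5, C9, C7, with a methylene group at the C6 end and the para-chlorophenyl group at the C7 end. Two bonds break: C6-S8 and C7-O4. No pair of atoms lies apart on the left and bonded on the right. Between atoms already joined, C6-C5 rises to a double bond, C9-C7 rises to a double bond drawn trans, and O4-S8 rises to a double bond, while C5-C9 drops to a single bond.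

Only the level of the energy changes: the geometries are those of B3LYP-D3(BJ)/def2-SVP; the energies are electronic, in the gas phase; each reaction energy is taken between the separate, relaxed molecules of the two sides. From B3LYP/def2-SVP to B3LYP-D3(BJ)/def2-SVP this step's reaction energy goes from 1.8 kcal/mol to 10.2 kcal/mol: a shift of +8.4 kcal/mol. For this class (326 counted steps), the shift has a median of +7.7 kcal/mol, eight of ten from +6.0 kcal/mol to +8.9 kcal/mol; among those counted, this step lies inside that span. As to a further step of the class, the class's rule gives its reaction energy at B3LYP-D3(BJ)/def2-SVP as the one at B3LYP/def2-SVP plus 7.7 kcal/mol, allowing 1.7 kcal/mol, as far as that span reaches from the median; such a margin covers the move from one level to the other and says nothing of the error left at the second. Applied to this step, the rule turns 1.8 kcal/mol into 9.5 kcal/mol (plus 7.7 kcal/mol), where B3LYP-D3(BJ)/def2-SVP gives 10.2 kcal/mol, 0.7 kcal/mol away, inside the margin. A basis as small as def2-SVP describes oxidised sulfur poorly. B3LYP-D3(BJ)/def2-SVP puts this step's reaction energy too high: on the same geometries ωB97M-V/def2-TZVP gives +5.5 kcal/mol.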